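In `COC(OC)[C:2]1=[CH:6][CH:9]=[CH:4][C@@H:8]1[B:5](C)C>>COC(OC)[C@@:2]1([B:5](C)C)[CH:6]=[CH:9][CH:4]=[CH:8]1` one bond has to be made, B5-C2, and one has to be broken, B5-C8. The step drawn here, read from left to right, is a [1,5]-sigmatropic shift of a boryl group around a cyclopentadiene ring. The reactant is a cyclopentadiene: a five-membered carbon ring that runs C2, C6, C9, C4, C8 and back to C2. As drawn it has two ring double bonds, C2-C6 and C9-C4, joined through the single bond C6-C9. C8 is the one saturated ring carbon. It carries a hydrogen and the boron atom B5, and it is a stereocentre as drawn. B5 bears two methyl groups besides C8, three bonds in all, with no charge drawn on it. The ring neighbours of C8 are C2 and C4. C2 carries no hydrogen; its substituent is a dimethoxymethyl group, one carbon with a hydrogen and two methoxy groups. C4, C9 and C6 carry one hydrogen each. B5 leaves C8 and bonds to C2, the ring carbon with the dimethoxymethyl group. Four ring bonds change order in the same step. C6-C9 rises to a double bond, C8-C4 rises to a double bond, C2-C6 drops to a single bond and C9-C4 drops to a single bond. No bond to a methyl group, a methoxy group or a ring hydrogen changes. In the product C2 is the saturated ring carbon and bears both B5 and the dimethoxymethyl group, while C8 is now a double-bonded ring carbon with its hydrogen. B5 again has three bonds. The geometries come from B3LYP-D3(BJ)/def2-SVP; the barriers, electronic energies in the gas phase, count from the reactant at its lowest located minimum. This step's barrier reads 5.8 kcal/mol at M06-2X/def2-TZVP and 6.6 kcal/mol at ωB97M-V/def2-TZVP, a move by +0.8 kcal/mol. The 44 steps of its class computed alike show +0.6 kcal/mol in the median for that change, eight of ten between 0.0 kcal/mol and +0.9 kcal/mol: this step lies inside that span. In eight of ten or more of these steps the class's median, added to the barrier at M06-2X/def2-TZVP, gave the barrier at ωB97M-V/def2-TZVP to within 0.6 kcal/mol: on a next step of the class computed alike allow for that much. This step's own sum, 6.4 kcal/mol, misses its barrier at ωB97M-V/def2-TZVP by 0.2 kcal/mol: within the allowance; with nothing added the two barriers lie 0.8 kcal/mol apart; this step is itself among the 44 steps counted.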